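Read from the structures, the 4-chlorophenyl member begins as `C[N+](C)(C)[N-]C(=O)c1ccc(Cl)cc1`, and its step is drawn as `C[N+:6](C)(C)[N-:8][C:4](=[O:1])[c:5]1ccc(Cl)cc1>>C[N:6](C)C.Clc1cc[c:5]([N:8]=[C:4]=[O:1])cc1`. The carbonyl carbon C4 bears the oxygen O1 and the ring atom C5, and it is bonded to the anionic nitrogen N8. N8 is bonded in turn to N6, the cationic nitrogen with its three methyl groups. C5-N8 forms, while C5-C4 and N8-N6 break. The ring passes from C4 to N8, and N6 leaves with its methyl groups as `CN(C)C`. What remains is `O=C=Nc1ccc(Cl)cc1`.

The 4-methylphenyl member, `Cc1cc[c:5]([C:4](=[O:1])[N-:8][N+:6](C)(C)C)cc1`, carries one change: a methyl group replaces the chlorine on the ring position opposite C5. That group stands on the ring at a remove from C5, on no atom that gains or loses a bond.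

The forecaster pictured C5 bridging C4 and N8 with the ring carrying partial positive character. It reasoned that groups stabilising positive charge at C5 should lower the barrier and that groups withdrawing density should raise it. The forecaster judged that the methyl group should stabilise the bridging arrangement modestly. The chlorine was expected to withdraw density and to destabilise the ring slightly. The forecaster argued that a para group passes on only a partial effect, and it expected the 4-methylphenyl member to have the lower barrier by a small gap.

The level is ωB97M-V/def2-TZVP//B3LYP-D3(BJ)/def2-SVP in the gas phase and the energies are given in electronic energy, unless something else is named; a barrier is counted from the minimum at the reactant end of the path. The blind forecast that the 4-methylphenyl member would have the lower barrier holds: the barrier in electronic energy above the minimum at the reactant end of the path at ωB97M-V/def2-TZVP//B3LYP-D3(BJ)/def2-SVP in the gas phase for the 4-chlorophenyl member, 39.4 kcal/mol, is higher than that for the 4-methylphenyl member, 37.9 kcal/mol. On the size of the difference, the blind forecast of 1.5 kcal/mol for the gap by which the 4-methylphenyl member would lie below the other, both barriers taken in electronic energy above the minimum at the reactant end of the path at ωB97M-V/def2-TZVP//B3LYP-D3(BJ)/def2-SVP in the gas phase, came out exactly right, which counts as a hit. In the calculation, the barrier in electronic energy above the minimum at the reactant end of the path at ωB97M-V/def2-TZVP//B3LYP-D3(BJ)/def2-SVP in the gas phase of the 4-chlorophenyl member lies 1.5 kcal/mol above that of the 4-methylphenyl member.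

The bond orders are of Wiberg's kind, in the IAO basis and the charges are IAO charges, at B3LYP-D3(BJ)/def2-SVP. The changed group sits on the ring that holds C5. The bonds to ask about next are C5-N8 and C5-C4, each set against N8-N6. N8-N6 is further along than C5-N8 at the transition state of the 4-chlorophenyl member, and N8-N6 is further along than C5-C4 at the transition state of the 4-chlorophenyl member. At the transition state of the 4-methylphenyl member, N8-N6 is further along than C5-N8, and at the transition state of the 4-methylphenyl member, C5-C4 is less advanced than N8-N6. As for the place on the path, the transition state is central in both members. Across the reacting bonds and atoms, the two members are about the same in the share of its change in bond order that C5-N8 has made, the share of its change in bond order that C5-C4 has made, the share of its change in bond order that N8-N6 has made, the charge on C5, the charge on C4, the charge on N8 and the charge on N6, all at the transition state.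

For the step as a whole, the reaction energy in electronic energy between the minima at the two ends of the path at ωB97M-V/def2-TZVP//B3LYP-D3(BJ)/def2-SVP in the gas phase for the 4-chlorophenyl member, -21.3 kcal/mol, is higher than that for the 4-methylphenyl member, -22.7 kcal/mol. For a reader weighing the level, the 4-chlorophenyl member has a barrier of 35.7 kcal/mol in electronic energy above the minimum at the reactant end of the path at B3LYP-D3(BJ)/def2-SVP in the gas phase for the 4-chlorophenyl member. Beside it, the 4-methylphenyl member has a barrier of 34.2 kcal/mol in electronic energy above the minimum at the reactant end of the path at B3LYP-D3(BJ)/def2-SVP in the gas phase for the 4-methylphenyl member.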